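`c1ccc([C:7]#[N+:9][N-:3][C:1](c2cccnc2)=[CH2:6])cc1>>c1ccc([C:7]2=[N:9][N:3]=[C:1](c3cccnc3)[CH2:6]2)cc1`

`CC(C)[C:1](=[CH2:6])[N-:3][N+:9]#[C:7]c1ccccc1>>CC(C)[C:1]1=[N:3][N:9]=[C:7](c2ccccc2)[CH2:6]1`

As drawn, from left to right, either reaction is a 1,5-electrocyclisation of an N-vinyl nitrile imine.

The single change between the structures sits on C1: the 3-pyridyl member carries a pyridine ring there, the isopropyl member an isopropyl group. In the 3-pyridyl member, the ring is joined through the carbon one atom removed from the ring nitrogen; in the isopropyl member, the link runs through the group's middle carbon. Everything else is identical.

Each reactant is an open chain of five atoms: C6, C1, N3, N9, C7. C6 is a terminal methylene, double-bonded to C1. N3 carries the formal negative charge and links C1 to N9. N9 carries the formal positive charge and is triple-bonded to C7, which bears a phenyl ring.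

In both reactions the chain ends join: C7-C6 forms, the one new bond, and no bond breaks. C1-C6 drops to a single bond, N3-C1 rises to a double bond, and C7-N9 goes from triple to double as drawn.

C1 is no end of the new bond. It stands next to C6, which is one end, so the changed group sits one atom off the forming bond, on an atom with two bonds of changing order.

Each product is a neutral five-membered ring, C7, N9, N3, C1, C6 in that order, with C6 as the ring's methylene between the carbons bearing the phenyl ring and the changed group.

Each structure is optimised at B3LYP-D3(BJ)/def2-SVP, and the harmonic frequencies are computed on it at the same level; no lower barrier is named where the two lie within 1.0 kcal/mol; either member's barrier starts from the reactant at its lowest located minimum; all barriers here come from one level, B3LYP-D3(BJ)/def2-SVP, in the gas phase; the zero-point-corrected energy is the electronic energy plus the zero-point energy of the harmonic vibrations.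

In electronic energy the calculation gives 16.0 kcal/mol for the 3-pyridyl member and 17.2 kcal/mol for the isopropyl member: the two lie 1.2 kcal/mol apart, and the 3-pyridyl member has the lower barrier.

The 3-pyridyl member's barrier stands at 15.4 kcal/mol and the isopropyl member's at 16.6 kcal/mol in the zero-point-corrected energy, a gap of 1.2 kcal/mol with the 3-pyridyl member as the lower.

Going from electronic energy to the zero-point-corrected energy, the barrier of the 3-pyridyl member moves by -0.6 kcal/mol, that of the isopropyl member by -0.6 kcal/mol; the gap, the isopropyl member's barrier less the 3-pyridyl member's, stays at +1.2 kcal/mol: no move, to the tenth.

With 86 pairs of 59 reactions of this class counted, barriers move by 0.6 kcal/mol in the median, gaps by 0.1 kcal/mol, each taken without its sign; in eight of ten pairs the gap moves by 0.1 kcal/mol at most; of the 41 pairs whose gap is called in electronic energy, the order is kept in the zero-point-corrected energy by 36, turned round by none and too close to call for 5; this pair is one of those counted.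

As for a further pair of this class, the gap in the zero-point-corrected energy is usually found within 0.1 kcal/mol of the gap in electronic energy; against a gap's 0.1 kcal/mol, a barrier's own median move is 0.6 kcal/mol: twice as much or more; what is counted is how the change of the kind of energy carries through a pair, not the error of the harmonic treatment.

This pair's own move of the gap, 0.0 kcal/mol, lies within the 0.1 kcal/mol of eight in ten; the pair's order holds: the 3-pyridyl member has the lower barrier in electronic energy and in the zero-point-corrected energy.

How often such an estimate holds was counted on some computed cases of the class; for further cases it may hold less often.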